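A: Watch one bond form and one bond break in this drawing: `[Pd+:2]([c:4]1cn([C@@H]2O[C@H](CO)[C@@H](O)[C@H]2O)c(c(C(=O)N)n1)=O)(<-[P:6](c1ccccc1)(c1ccccc1)c1ccccc1)<-[OH:5][B-:1](O)([c:3]1ccc(cc1)F)O>>[Pd:2](<-[P:6](c1ccccc1)(c1ccccc1)c1ccccc1)([c:4]1nc(C(=O)N)c(n(c1)[C@@H]1O[C@H](CO)[C@H]([C@H]1O)O)=O)(<-[OH:5][B:1](O)O)[c:3]1ccc(F)cc1`. The bond Pd2-C3 is completed, and C3-B1 is lost.

B: The origin of both geometries and energies is a neural network potential named OrbMol v2.

A: Palladium carries C4 of a six-membered ring with two nitrogens, a carbonyl and a carboxamide. One ring nitrogen holds a five-membered sugar ring with a hydroxymethyl group and two hydroxyl groups. Palladium also holds P6 and O5, and it bears a positive charge. P6 belongs to triphenylphosphine.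

B: O5 is a hydroxyl oxygen on B1. That boron bears a negative charge, has two further hydroxyl groups, and holds the fluorophenyl ring through C3. What happens here is an aryl transfer from boron to palladium (a transmetalation).

A: Where does C3 sit before the transfer begins?

B: C3 already touches Pd2 at the start, though the drawing shows no bond between the two. In the first minimum the angle Pd2-C3-B1 is 86°, at the saddle point 77°.

A: How do the bonds around C3 and O5 evolve along the path?

B: Pd2-C3 runs from 2.31 Å in the first minimum to 2.12 Å in the transition structure and to 2.03 Å in the second minimum. In the first minimum C3-B1 is 1.65 Å, at the saddle point 1.98 Å. B1-O5 runs from 1.57 Å through 1.49 Å in the transition state to 1.40 Å.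

A: And the two donor atoms on palladium?

B: Pd2-O5 moves from 2.10 Å in the first minimum to 2.13 Å at the saddle. Pd2-P6 is 2.24 Å in the first minimum, 2.30 Å at the transition state and 2.38 Å in the second minimum.

A: Which groups face each other across palladium at the top of the path?

B: At the transition state C3 stands opposite P6, and O5 opposite C4.

A: The potential approximates ωB97M-V in def2-TZVPD.

B: What energies does it give for this path?

A: Gas-phase electronic energy is meant, counted from the starting minimum. The step has a barrier of 9.0 kcal/mol. The path was followed from one initial conformer.

B: Counted from the start, the final form is 11.0 kcal/mol lower. The second minimum faces a return barrier of 20.0 kcal/mol.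

A: This is one step of the cycle, from a complex treated as already formed.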